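In `[CH2:7]=[CH:1]/[CH:2]=[CH:9]\[C@@H:5](C)C(C)C` the carbon C5 carries the hydrogen H5, a methyl group and an isopropyl group. C5 is joined to C9, and the chain runs on through C2 and C1 to the methylene end C7. In the product `[CH3:7]/[CH:1]=[CH:2]\[CH:9]=[C:5](\C)C(C)C` the hydrogen sits on C7.

Which bonds must change? H5-C5 breaks and H5-C7 forms. C5-C9 rises to a double bond, as does C2-C1. C9-C2 drops to a single bond, as does C1-C7.

How high would one put the climb from the structures alone? The forecaster reasoned that no charge builds up and that the cost lies in bringing the chain ends close and in pi bonding partly given up on the way. It thought the bond to H5 at the tertiary C5 to be weak, and it expected the alkyl groups to steady the new trigonal centre. The forecaster judged that the isopropyl group would take back part of that gain.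

What of the reaction energy? The forecaster expected a release of energy, since the double bonds would end up on carbons with more alkyl groups. It thought the groups at C5 and the retained cis arrangement would temper this.

An energy is now needed, and what follows is electronic energy at ωB97M-V/def2-TZVP on geometries from B3LYP-D3(BJ)/def2-SVP in the gas phase wherever nothing else is named, with each barrier counted from the reactant at its lowest located minimum. The saddle point stands at a barrier of 40.5 kcal/mol in electronic energy above the reactant at its lowest located minimum at ωB97M-V/def2-TZVP//B3LYP-D3(BJ)/def2-SVP in the gas phase. On the climb, the blind forecast of 34.0 kcal/mol for the barrier in electronic energy above the reactant at its lowest located minimum at ωB97M-V/def2-TZVP//B3LYP-D3(BJ)/def2-SVP in the gas phase was 6.5 kcal/mol too low. The two sides are separated by a -2.7 kcal/mol reaction energy in electronic energy between the separate, relaxed molecules of the two sides at ωB97M-V/def2-TZVP//B3LYP-D3(BJ)/def2-SVP in the gas phase. The blind forecast of -6.0 kcal/mol for the reaction energy in electronic energy between the separate, relaxed molecules of the two sides at ωB97M-V/def2-TZVP//B3LYP-D3(BJ)/def2-SVP in the gas phase was 3.3 kcal/mol too low.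

What does the kind of energy do to the same saddle point? As a start, going from electronic energy to electronic energy with zero-point energy at B3LYP-D3(BJ)/def2-SVP in the gas phase lowers the barrier, counted from the reactant at its lowest located minimum, by 3.2 kcal/mol. Next comes a barrier of 36.7 kcal/mol in enthalpy above the reactant at its lowest located minimum at ωB97M-V/def2-TZVP//B3LYP-D3(BJ)/def2-SVP in the gas phase. With entropy included the calculation has a barrier of 38.6 kcal/mol in free energy (harmonic, 1 atm) above the reactant at its lowest located minimum at ωB97M-V/def2-TZVP//B3LYP-D3(BJ)/def2-SVP in the gas phase.

The treatment of low modes after Grimme places each vibration's entropy between that of a harmonic oscillator and that of a free rotor, closer to the rotor the softer the vibration, while zero-point energy and enthalpy stay harmonic.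

Treated this way, the step has a barrier of 38.1 kcal/mol in free energy (low modes after Grimme, 1 atm) above the reactant at its lowest located minimum at ωB97M-V/def2-TZVP//B3LYP-D3(BJ)/def2-SVP in the gas phase. At the other standard state the result is a barrier of 38.1 kcal/mol in free energy (low modes after Grimme, 1 M) above the reactant at its lowest located minimum at ωB97M-V/def2-TZVP//B3LYP-D3(BJ)/def2-SVP in the gas phase.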